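`C[C:5]1=[CH:9][CH2:4][S:10](=O)(=O)[CH2:7][CH:3]=[C:2]1c1cccc(F)c1`

Notes to self on this one. Bonds to break: C4-S10 and C7-S10, in `C[C:5]1=[CH:9][CH2:4][S:10](=O)(=O)[CH2:7][CH:3]=[C:2]1c1cccc(F)c1>>C/[C:5]([CH:9]=[CH2:4])=[C:2](\c1cccc(F)c1)[CH:3]=[CH2:7].O=[S:10]=O`.

The step drawn here, read from left to right, is a cheletropic loss of sulfur dioxide from a 2,7-dihydrothiepine 1,1-dioxide to a hexa-1,3,5-triene whose middle double bond is cis along the chain. In the triene that forms, the chain runs cis through the middle double bond, so the two other groups on that bond, one of them a methyl group, stand cis to each other; whether the bond is labelled E or Z depends only on the priority ranks of its groups.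

The reactant is a seven-membered ring, running S10, C4, C9, C5, C2, C3, C7 and back to S10. C9-C5 and C2-C3 are its double bonds, and C5-C2 is the single bond between them. S10 carries two doubly bonded oxygens, and C4 and C7 are its only carbon partners. C4 and C7 are methylene carbons with two hydrogens each, while C9 and C3 carry one hydrogen each. C5 bears the methyl group. C2 bears a phenyl ring with fluorine meta to the ring carbon attached to C2. C4 is joined through C9 to the methyl-bearing C5, and C7 is joined through C3 to the aryl-bearing C2, which makes the two ends of the sulfur link different as drawn.

S10 leaves with its two oxygens as sulfur dioxide. The other product is an open chain of six carbons, with C4 and C7 as its two termini. Atoms that start apart gain no new bond: all five carbon-carbon links of the chain already stand in the reactant. C4-C9, C5-C2 and C3-C7 each rise to a double bond, and C9-C5 and C2-C3 each drop to a single bond. C5 and C2 each have three carbon partners in the triene.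

Barriers are heights above the reactant at its lowest located minimum; all barriers rest on electronic energies from B3LYP-D3(BJ)/def2-SVP; the geometries are those optimised in the gas phase, and a solvent model enters by single-point energies on them. This step's barrier is 23.1 kcal/mol in the gas phase and 23.9 kcal/mol in a conductor-like polarizable continuum model of toluene, a shift of +0.8 kcal/mol with the change of medium. Across the 137 steps counted in this class, a median shift of +0.6 kcal/mol is found, and a span of +0.1 kcal/mol to +0.8 kcal/mol for eight of ten; this step, itself counted, lies at the upper edge of that span. Should a further step of the class come up, to get the barrier in the conductor-like model of toluene, add 0.6 kcal/mol to the one in the gas phase; the margin on that is 0.5 kcal/mol, the farthest that the span runs from its median; that margin is on the change of medium alone; at 0.5 kcal/mol the margin is over half of the median's 0.6 kcal/mol: the rule says which way the barrier shifts rather than how far. This step's barrier by the rule is 23.1 kcal/mol plus 0.6 kcal/mol, which is 23.7 kcal/mol, while the conductor-like model of toluene gives 23.9 kcal/mol, and that leaves 0.2 kcal/mol, inside the margin; the barrier in the gas phase, left as it is, lies 0.8 kcal/mol from the value computed in the conductor-like model of toluene. On the same geometries the more reliable ωB97M-V/def2-TZVP gives this step a gas-phase barrier of 40.0 kcal/mol.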